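`O=[N+]([O-])c1ccc(/[CH:8]=[S+:7]/[O-:3])cc1.FC(F)(F)[C:9]#[CH:2]`

Sulfine plus alkyne, notes for later. Groups come up straight away. On the sulfine, C8 carries one hydrogen and a phenyl ring that has a nitro group at its para position. C8 is double-bonded to S7, S7 has the formal plus charge, and O3, bonded to S7, has the formal minus charge. The chain C8, S7, O3 therefore has carbon at one end and oxygen at the other. On the alkyne, C9 carries the trifluoromethyl group and C2 carries a hydrogen, with a triple bond between the two.

The step as drawn: `O=[N+]([O-])c1ccc(/[CH:8]=[S+:7]/[O-:3])cc1.FC(F)(F)[C:9]#[CH:2]>>O=[N+]([O-])c1ccc([C@@H:8]2[S:7][O:3][CH:2]=[C:9]2C(F)(F)F)cc1`

As drawn, from left to right, this step is a 1,3-dipolar cycloaddition of a sulfine (a thiocarbonyl oxide) to an alkyne.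

Reading across the arrow, C8 becomes joined to C9 and O3 becomes joined to C2, so two bonds form, C8-C9 and O3-C2. The product as drawn has a five-membered ring. In it the trifluoromethyl group stays on C9, right next to C8, which still holds its hydrogen and its aryl ring and is now drawn as a stereocentre. C2 still holds its hydrogen and is now bonded to O3. C8-S7 drops to a single bond. C9-C2, a triple bond in the alkyne, is drawn as a double bond in the ring. The formal charges on S7 and O3 are gone from the drawing of the product.

One convention for these notes: by bond order is meant the Wiberg bond order in the IAO basis, by charge the IAO charge.

Where on the path does the transition state lie? The transition state lies at 38% of the stretch of the path in which the bonds change.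

One more convention, for the energies: barriers are counted from the complex of the two partners; unless something else is named they are given in electronic energy, in the gas phase, at B3LYP-D3(BJ)/def2-SVP.

Look at C8-C9 and O3-C2 here, where at 38% of the stretch of the path in which the bonds change the electronic energy at B3LYP-D3(BJ)/def2-SVP in the gas phase is 14.0 kcal/mol above the complex of the two partners, with C8-C9 at 2.33 Å (bond order 0.27), O3-C2 at 2.03 Å (0.35).

How high is that climb? The calculation gives a barrier in electronic energy above the complex of the two partners at B3LYP-D3(BJ)/def2-SVP in the gas phase that comes to 14.0 kcal/mol. Right beside it stands a barrier in electronic energy above the complex of the two partners at ωB97M-V/def2-TZVP//B3LYP-D3(BJ)/def2-SVP in the gas phase that comes to 20.5 kcal/mol.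

How far have the bond changes come at the transition state? Judged by how far the bond changes have come at the transition state, 28% on average (under 40% early, over 60% late), the transition state is early; the per cent of the stretch says where it lies on the way, which is another measure.

Along the path the bonds change in one stage.

Next point: C8-C9 and O3-C2 again, where at 97% of the stretch of the path in which the bonds change the electronic energy at B3LYP-D3(BJ)/def2-SVP in the gas phase is 41.4 kcal/mol below the complex of the two partners, with C8-C9 at 1.66 Å (bond order 0.92), O3-C2 at 1.38 Å (1.07).

The point at 97% of that stretch is not the path's end: its energy stands 20.0 kcal/mol above the minimum at the product end of the path.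

The whole step carries a reaction energy in electronic energy between the minima at the two ends of the path at B3LYP-D3(BJ)/def2-SVP in the gas phase that comes to -61.4 kcal/mol. Oxidised sulfur needs a larger basis than def2-SVP. B3LYP-D3(BJ)/def2-SVP puts this step's reaction energy too low: on the same geometries ωB97M-V/def2-TZVP gives -54.3 kcal/mol.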